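`C/[CH:3]=[CH:1]/[CH:6]=[CH:8]/Cl.N#C[CH:7]=[CH2:5]`

I start with the ring of atoms in which the bonds change. At the saddle point the reacting atoms form a ring of six: C3, C1, C6, C8, C7, C5. The arrangement there is exo.

Now the molecules. The diene is `C/[CH:3]=[CH:1]/[CH:6]=[CH:8]/Cl`. It has a methyl group on C3 and a chlorine on C8. The partner is `N#C[CH:7]=[CH2:5]`, with the cyano group on C7 and a methylene end at C5.

Which bonds must change? C3-C5 forms. C8-C7 forms. That makes two new bonds, one at each end of the diene. Inside the diene, C3-C1 drops to a single bond. C6-C8 drops to a single bond. C1-C6 rises to a double bond. In the alkene, C5-C7 drops to a single bond. I check this against the product, `C[C@@H:3]1[CH:1]=[CH:6][C@H:8](Cl)[C@@H:7](C#N)[CH2:5]1`. It is a cyclohexene. The methyl group is still on C3. The chlorine on C8 now stands next to the cyano group on C7. Good, the bookkeeping closes.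

Next I need an energy, and a convention for it. I fix it once: what follows is electronic energy at B3LYP-D3(BJ)/def2-SVP in the gas phase wherever nothing else is named, with each barrier counted from the separated molecules. The saddle point and the minima on both sides were optimised at that level. Every other level is a single point on those geometries.

How high is the climb at the geometry's own level? The saddle point comes with a barrier in electronic energy above the separated molecules at B3LYP-D3(BJ)/def2-SVP in the gas phase that comes to 12.7 kcal/mol. And what does the ring closure return? Computed for the whole step is a reaction energy of -44.4 kcal/mol in electronic energy between the separate, relaxed molecules of the two sides at B3LYP-D3(BJ)/def2-SVP in the gas phase.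

What do the other levels say about this same saddle point? I take them one by one, by name.

I begin with the level that keeps the basis set of the geometry. There I find a barrier in electronic energy above the separated molecules at PBE0-D3(BJ)/def2-SVP//B3LYP-D3(BJ)/def2-SVP in the gas phase that comes to 10.8 kcal/mol. As for the shift, going from B3LYP-D3(BJ)/def2-SVP to PBE0-D3(BJ)/def2-SVP//B3LYP-D3(BJ)/def2-SVP, in electronic energy in the gas phase, lowers the barrier, counted from the separated molecules, by 1.9 kcal/mol. The step itself has a reaction energy of -53.6 kcal/mol in electronic energy between the separate, relaxed molecules of the two sides at PBE0-D3(BJ)/def2-SVP//B3LYP-D3(BJ)/def2-SVP in the gas phase.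

Now the same name with the other basis set. On the same geometries I get a barrier in electronic energy above the separated molecules at PBE0-D3(BJ)/def2-TZVP//B3LYP-D3(BJ)/def2-SVP in the gas phase that comes to 13.2 kcal/mol. Against the geometry's own level, going from B3LYP-D3(BJ)/def2-SVP to PBE0-D3(BJ)/def2-TZVP//B3LYP-D3(BJ)/def2-SVP, in electronic energy in the gas phase, moves the barrier, counted from the separated molecules, by 0.5 kcal/mol, which counts as about the same. Beside it stands a reaction energy of -47.8 kcal/mol in electronic energy between the separate, relaxed molecules of the two sides at PBE0-D3(BJ)/def2-TZVP//B3LYP-D3(BJ)/def2-SVP in the gas phase.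

One level remains. For the step as a whole it has a reaction energy of -47.5 kcal/mol in electronic energy between the separate, relaxed molecules of the two sides at M06-2X/6-311+G(d,p)//B3LYP-D3(BJ)/def2-SVP in the gas phase. For the climb it has a barrier in electronic energy above the separated molecules at M06-2X/6-311+G(d,p)//B3LYP-D3(BJ)/def2-SVP in the gas phase that comes to 16.0 kcal/mol. I close with its shift: going from B3LYP-D3(BJ)/def2-SVP to M06-2X/6-311+G(d,p)//B3LYP-D3(BJ)/def2-SVP, in electronic energy in the gas phase, raises the barrier, counted from the separated molecules, by 3.3 kcal/mol.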